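At the reactant end of the path no bond has started to change, and the molecule there is `COC[C@]1(C)COOO1`. What does it hold? A five-membered ring of two carbons and three oxygens. With the labels of `COC[C@@:5]1(C)[O:1][O:6][O:9][CH2:2]1`, C5 is bonded to O1, O1 to O6, O6 to O9, O9 to C2, and C2 closes the ring back to C5. The three oxygens make an unbroken chain, and the two ring carbons are neighbours.

Where does the path lead from this ring? The step as drawn is `COC[C@@:5]1(C)[O:1][O:6][O:9][CH2:2]1>>[O+:9]([O-:6])=[CH2:2].COC[C:5](C)=[O:1]`.

The step drawn here, read from left to right, is a cycloreversion of a primary ozonide to a carbonyl oxide and a carbonyl compound.

Which bonds of the ring are lost? Two bonds break: C2-C5, the one carbon-carbon bond of the ring, and O6-O1, which joins the middle oxygen of the chain to the oxygen on C5. The ring opens at these two places and falls into two fragments. No bond forms between atoms that were apart in the reactant.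

What becomes of the two fragments? One holds C2, O9 and O6. This is `[CH2:2]=[O+:9][O-:6]`: C2-O9 rises to a double bond, O9 bears a positive formal charge, and the end oxygen O6 bears a negative one. The other holds C5 and O1. This is `COC[C:5](C)=[O:1]`, a ketone: O1-C5 rises to a double bond, and O1 is its carbonyl oxygen.

What sits on the atoms of the two breaking bonds? C2 is a methylene end, with two hydrogens beside its ring bonds. C5 bears a methyl group and a methoxymethyl group beside its ring bonds, and it carries no hydrogen. The ether oxygen of the methoxymethyl group stands one carbon away from C5. O1 and O6 carry no substituent. C5 is a stereocentre in the reactant and is none in the ketone, where it holds the two groups and the carbonyl oxygen.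

How far have the two breaking bonds come at the saddle point, and where does this step stand among its like?

Energies are electronic, at B3LYP-D3(BJ)/def2-SVP in the gas phase, counted from the minimum at the reactant end of the path; how far a bond has come means the share made of its change in Wiberg bond order between the path's two ends. The barrier comes to 17.9 kcal/mol, the reaction energy to -3.4 kcal/mol. The saddle point in numbers: C2-C5 1.91 Å (bond order 0.50) and O6-O1 2.09 Å (bond order 0.35).

At the saddle point the two breaking bonds have come 56% of their way on the mean; its class, 32 steps computed alike, has a median of 54%, with eight of ten from 53% to 58%: this step lies inside that span. Of these steps the half with a reaction energy of -10.1 kcal/mol or under has its saddle points at a median of 54%, the other half at 56%: in this class the bonds have come less far at the saddle points of the more downhill steps; this step is of the less downhill half. Beside two other classes computed alike, from the most downhill on, each with its median reaction energy and the median of how far the bonds have come at its saddle points: 222 steps of the kind a diimide reduction of an alkene: -71.4 kcal/mol, 21%; this step's own class, 32 steps: -10.1 kcal/mol, 54%; 158 steps of the kind a loss of carbon monoxide from a furan-2,3-dione to an alpha-oxoketene: +18.8 kcal/mol, 69%. Of every 100 steps of this step's class 0 have the bond in C2-C5's place further along at the saddle point, 91 the one in O6-O1's place, and in 9 the two are level or no call can be made; in this step O6-O1 is the further along. For steps of this kind the more reliable ωB97M-V/def2-TZVP puts the reaction energy about 6 kcal/mol higher than B3LYP-D3(BJ)/def2-SVP does, which would make it about +3 kcal/mol for this step. Whether the step is uphill or downhill therefore depends on the level. At ωB97M-V/def2-TZVP the median reaction energy for this step's class would be about -4 kcal/mol in place of -10.1 kcal/mol.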